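`O=[C:5]1[CH2:6][CH:7]=[CH:1][C@H:2](C2CCCC2)[O:9]1>>O=[C:5]=[O:9].C1CCC(/[CH:2]=[CH:1]/[CH:7]=[CH2:6])C1`

`O=[N+]([O-])c1cccc([C@@H:2]2[CH:1]=[CH:7][CH2:6][C:5](=O)[O:9]2)c1>>O=[C:5]=[O:9].O=[N+]([O-])c1cccc(/[CH:2]=[CH:1]/[CH:7]=[CH2:6])c1`

Taken from left to right as drawn, the one reaction is a retro-hetero-Diels-Alder loss of carbon dioxide from a 3,6-dihydro-2-pyranone to a diene and so is the other.

In the cyclopentyl member and the 3-nitrophenyl member alike, the left-hand side is a single molecule, a six-membered ring with one oxygen among its ring atoms, and the right-hand side is two molecules. The ring atoms, in sequence, are C5, C6, C7, C1, C2 and O9. C5 carries a doubly bonded oxygen outside the ring, C6 is a methylene carbon, C7 and C1 share the ring's one carbon-carbon double bond, and C2 carries one hydrogen and the group that differs. On the right-hand side, one molecule is carbon dioxide, made up of C5, O9 and the oxygen that C5 already carries. The other is an open diene chain of C6, C7, C1 and C2, with a methylene end at C6.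

C6-C5 breaks and C2-O9 breaks, and the ring is gone. No atoms unbonded on the left are newly joined on the right. C6-C7 rises to a double bond, C1-C2 rises to a double bond, O9-C5 rises to a double bond, and C7-C1 drops to a single bond.

The one group changed from member to member stands on C2: the cyclopentyl group, a saturated carbon ring, in the cyclopentyl member, and the 3-nitrophenyl group, a benzene ring with a nitro group meta to C2, in the 3-nitrophenyl member. On both sides it is bonded directly to C2, an atom whose bonds change, and on the right-hand side it terminates the diene at the end opposite C6.

What is compared throughout is the electronic reaction energy in the gas phase; reaction energies are ranked with their signs, the more negative being the lower, and not ranked at 1.0 kcal/mol or less apart; both reaction energies are defined alike: the difference between the separate, relaxed molecules of the two sides, with the left-hand side subtracted; the structures of reactants and products were optimised once, at B3LYP-D3(BJ)/def2-SVP, and both levels use them.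

For the reaction energy at B3LYP-D3(BJ)/def2-SVP the calculation returns 3.7 kcal/mol for the cyclopentyl member and -3.9 kcal/mol for the 3-nitrophenyl member; the two differ by 7.6 kcal/mol, with the 3-nitrophenyl member the lower.

At B3LYP-D3(BJ)/def2-TZVP the cyclopentyl member shows a reaction energy of -3.6 kcal/mol, the 3-nitrophenyl member one of -10.3 kcal/mol; the 3-nitrophenyl member's reaction energy is the lower of the two, by 6.7 kcal/mol.

The difference, the 3-nitrophenyl member's reaction energy less the cyclopentyl member's, is what a formal exchange would cost or give: the 3-nitrophenyl member's reaction forwards together with the cyclopentyl member's backwards.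

Between B3LYP-D3(BJ)/def2-SVP and B3LYP-D3(BJ)/def2-TZVP the shifts in reaction energy are -7.3 kcal/mol for the cyclopentyl member, -6.4 kcal/mol for the 3-nitrophenyl member; that takes the difference from -7.6 kcal/mol to -6.7 kcal/mol: a change of 0.9 kcal/mol.

Within the class (387 counted pairs from 306 reactions), signs aside, the median is 6.6 kcal/mol for a reaction energy's shift and 0.3 kcal/mol for a difference's change, and 0.8 kcal/mol bounds the change in eight pairs out of ten; a lower member is named at B3LYP-D3(BJ)/def2-SVP in 285 pairs; at B3LYP-D3(BJ)/def2-TZVP that member stays lower in 259, gives way in none, and the call is too close in 26; this pair was itself counted.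

In the case of one more pair from this class, carry the difference at B3LYP-D3(BJ)/def2-SVP over unchanged; eight times out of ten the difference at B3LYP-D3(BJ)/def2-TZVP lies within 0.8 kcal/mol of that; of the 285 ranked pairs the ranking survives in 259; for a single reaction energy the median shift is 6.6 kcal/mol, two times the difference's 0.3 kcal/mol or more; what is measured is the change of level, not the error of either level.

This pair's own difference changes by 0.9 kcal/mol between the two settings, outside the rule's 0.8 kcal/mol; the 3-nitrophenyl member stays the lower member, at B3LYP-D3(BJ)/def2-SVP and at B3LYP-D3(BJ)/def2-TZVP.

How often such an estimate holds was counted on some computed cases of the class; for further cases it may hold less often.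

The reaction energies are better taken from ωB97M-V/def2-TZVP, which on the same geometries gives +3.7 kcal/mol for the cyclopentyl member and -1.8 kcal/mol for the 3-nitrophenyl member. Whether the step for the cyclopentyl member is uphill or downhill therefore depends on the level.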